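Let us put the step on the board and read it: `O=c1o[cH:6][cH:2][cH:8][cH:7]1.CNC(=O)[CH:1]=[CH2:3]>>CNC(=O)[C@H:1]1[C@@H:7]2C(=O)O[C@@H:6]([CH:2]=[CH:8]2)[CH2:3]1`. In the ring, C6 carries the ring oxygen and C7 sits next to the ring carbonyl carbon. On the open partner, C1 bears the methylamide group and C3 is a bare methylene end. Two bonds must form, C7-C1 and C6-C3. In the ring, C8-C2 gains double-bond character, while C7-C8 and C2-C6 drop to single bonds. On the open partner, C1-C3 drops to a single bond. As drawn, from left to right, this step is a Diels-Alder reaction of a 2-pyrone with an alkene. The saddle point we follow is the one in which the amide carbonyl group lies s-cis to the reacting C1-C3 double bond.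

What might we say before any energy is on the board? The forecaster reasoned that the ring would have to give up delocalization as its carbons rehybridize. The forecaster assumed both partners to be electron-poor, and it reasoned that neither should activate the other. It expected these two costs to push the barrier up. The forecaster reasoned that turning two pi bonds into two sigma bonds should pay strongly. The forecaster argued that the lost delocalization and the bridged bicyclic product should trim that gain.

Now we need numbers. Here the level is ωB97M-V/def2-TZVP//B3LYP-D3(BJ)/def2-SVP in the gas phase, energies are told in electronic energy and a barrier is measured from the separated molecules, save where something else is named. The calculation gives a 15.6 kcal/mol barrier above the separated molecules, in electronic energy at ωB97M-V/def2-TZVP//B3LYP-D3(BJ)/def2-SVP in the gas phase. On the height of this climb, the blind forecast of 25.0 kcal/mol for the barrier in electronic energy above the separated molecules at ωB97M-V/def2-TZVP//B3LYP-D3(BJ)/def2-SVP in the gas phase proved 9.4 kcal/mol too high.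

Let us walk through the kinds of energy, one at a time. Taking the zero-point term first, we reach a 17.2 kcal/mol barrier above the separated molecules, in electronic energy with zero-point energy at ωB97M-V/def2-TZVP//B3LYP-D3(BJ)/def2-SVP in the gas phase. The barrier, counted from the separated molecules, rises by 1.6 kcal/mol when electronic energy with zero-point energy takes the place of electronic energy at B3LYP-D3(BJ)/def2-SVP in the gas phase. The enthalpy of activation is the enthalpy difference between the saddle point and the separated molecules: the electronic difference plus the zero-point and thermal terms. For this quantity we write down a 16.4 kcal/mol barrier above the separated molecules, in enthalpy at ωB97M-V/def2-TZVP//B3LYP-D3(BJ)/def2-SVP in the gas phase. Free energy brings us to a 30.7 kcal/mol barrier above the separated molecules, in free energy (harmonic, 1 atm) at ωB97M-V/def2-TZVP//B3LYP-D3(BJ)/def2-SVP in the gas phase. Giving the low modes their other treatment, we have a 31.1 kcal/mol barrier above the separated molecules, in free energy (low modes after Grimme, 1 atm) at ωB97M-V/def2-TZVP//B3LYP-D3(BJ)/def2-SVP in the gas phase. Moving to the other standard state, we write a 28.8 kcal/mol barrier above the separated molecules, in free energy (harmonic, 1 M) at ωB97M-V/def2-TZVP//B3LYP-D3(BJ)/def2-SVP in the gas phase. With both choices in place, the board shows a 29.2 kcal/mol barrier above the separated molecules, in free energy (low modes after Grimme, 1 M) at ωB97M-V/def2-TZVP//B3LYP-D3(BJ)/def2-SVP in the gas phase.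

Next we keep the geometries and vary the level. Level after level on the same structures (the saddle point and the minima on both sides, from B3LYP-D3(BJ)/def2-SVP), the barrier in electronic energy above the separated molecules in the gas phase reads 11.1 kcal/mol at B3LYP-D3(BJ)/def2-SVP, 7.9 kcal/mol at PBE0-D3(BJ)/def2-SVP, 11.1 kcal/mol at PBE0-D3(BJ)/def2-TZVP, 14.0 kcal/mol at ωB97X-D/def2-SVP and 15.6 kcal/mol at ωB97M-V/def2-TZVP. Now we take the geometry's own level as our reference. In electronic energy in the gas phase, the change from B3LYP-D3(BJ)/def2-SVP to PBE0-D3(BJ)/def2-SVP//B3LYP-D3(BJ)/def2-SVP lowers the barrier, counted from the separated molecules, by 3.2 kcal/mol. Then, in electronic energy in the gas phase, the change from B3LYP-D3(BJ)/def2-SVP to PBE0-D3(BJ)/def2-TZVP//B3LYP-D3(BJ)/def2-SVP moves the barrier, counted from the separated molecules, by 0.0 kcal/mol: the two values count as about the same. Finally, in electronic energy in the gas phase, the change from B3LYP-D3(BJ)/def2-SVP to ωB97X-D/def2-SVP//B3LYP-D3(BJ)/def2-SVP raises the barrier, counted from the separated molecules, by 2.9 kcal/mol.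

Where does the step lead? We find a -15.9 kcal/mol reaction energy between the minima at the two ends of the path, in electronic energy at B3LYP-D3(BJ)/def2-SVP in the gas phase. We also find a -22.4 kcal/mol reaction energy between the minima at the two ends of the path, in electronic energy at ωB97M-V/def2-TZVP//B3LYP-D3(BJ)/def2-SVP in the gas phase. The calculation adds a -30.8 kcal/mol reaction energy between the separate, relaxed molecules of the two sides, in electronic energy at ωB97M-V/def2-TZVP//B3LYP-D3(BJ)/def2-SVP in the gas phase. The blind forecast of -17.0 kcal/mol for the reaction energy in electronic energy between the separate, relaxed molecules of the two sides at ωB97M-V/def2-TZVP//B3LYP-D3(BJ)/def2-SVP in the gas phase proved 13.8 kcal/mol too high.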